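A: Here is the step: `c1cc(O)cc(c1)/[CH:8]=[CH:9]/C(c1ccccn1)=O.[CH:7]1=[CH:6]C[CH:3]=[CH:5]1.C1CCCCC1NC(=S)Nc1cc(cc(C(F)(F)F)c1)C(F)(F)F>>c1cccnc1C(=O)[C@@H:9]1[C@@H:3]2[CH:5]=[CH:7][C@H:6]([C@H:8]1c1cccc(O)c1)C2.c1c(cc(cc1C(F)(F)F)C(F)(F)F)NC(=S)NC1CCCCC1`. The forecaster reasoned that this should be a single concerted step, though an uneven one.

B: As drawn, the step is a Diels-Alder reaction of an unsaturated carbonyl compound with a thiourea beside it. What information did the forecaster have?

A: The forecaster had the structures, the bonds that change, the method and what was asked, but no number.

B: What role did it give the thiourea?

A: The forecaster reasoned that the thiourea should sit on the carbonyl oxygen. It expected this contact to make the enone a stronger acceptor.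

B: As drawn, C8 carries the hydroxyphenyl ring and C9 carries the pyridyl ketone. Which end of the alkene did it choose?

A: The forecaster judged that the ketone and pyridyl ring would polarize the alkene and make C8 the electrophilic end. The diene should attack there first. It expected negative charge to build on C9 and flow into the carbonyl, and it reasoned that C9-C3 should be the less advanced bond. The forecaster thought the hydroxyphenyl group would temper this preference and leave it in place. It expected C8-C6 to be short and C9-C3 clearly longer.

B: How did it reason toward the barrier?

A: The forecaster reasoned that cyclopentadiene should be a reactive diene. It thought the substituent on the beta carbon would raise the barrier because it costs conjugation. It expected the thiourea to lower the barrier.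

B: What does the calculation have to say?

A: Both energies and geometries were taken from OrbMol v2 (a neural network potential). The potential was trained to match ωB97M-V with def2-TZVPD. Energies and geometries both carry a correction from a small network taught on related steps at the potential's target DFT level. Counting starts at the minimum on the reactant side, in gas-phase electronic energy; at the reactant end the molecules form one complex. Overall the step carries a reaction energy of -22.0 kcal/mol, from one end of the path to the other, where the products lie together as one complex. Its saddle point gives an activation barrier of 15.9 kcal/mol. The blind guess of 17.0 kcal/mol for the barrier lies 1.1 kcal/mol over the calculated value. A single conformer and arrangement of the partners was followed, and a lower one may exist.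

B: How far have the bonds changed at the saddle point?

A: Wiberg bond orders were taken from GFN2-xTB. The two new bonds appear as C8-C6 with a bond order of 0.39 at the saddle point and C9-C3 with a bond order of 0.23. The alkene of the substrate has C9-C8 with a bond order of 1.39. The ring of the cyclopentadiene has C6-C7 with a bond order of 1.42, C7-C5 with a bond order of 1.40 and C5-C3 with a bond order of 1.49.

B: What distances give the scale for those two new bonds?

A: For comparison, the calculation returns C8-C6 of length 1.57 Å at the end of the path and a C9-C3 distance of 1.58 Å in the path's last minimum.

B: And C8-C6 at the saddle?

A: The optimised structure has C8-C6 measuring 2.09 Å in the transition state. The forecast of 2.10 Å for C8-C6 is 0.01 Å longer than the calculated value.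

B: And C9-C3?

A: The same structure shows C9-C3 measuring 2.34 Å in the transition state. The guess of 2.60 Å for C9-C3 is 0.26 Å longer than the calculated value. Not drawn is a hydrogen bond at all three points, from a hydrogen on nitrogen of the aryl cyclohexyl thiourea to a carbonyl oxygen. The carbonyl group on the alkene lies under the diene (endo), and the other approach is not told here.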